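Which bonds have to be made and broken in this step, `N#C[C:7]1=[CH:6]CCCC1.FC(F)(F)[C:5](=[O:4])[O:3][OH:2]>>N#C[C@:7]12CCCC[C@H:6]1[O:2]2.FC(F)(F)[C:5]([OH:4])=[O:3]`, and what do its structures tell us?

C7-O2, C6-O2 and H2-O4 have to be made, while O2-H2 and O2-O3 have to be broken.

The step drawn here, read from left to right, is an epoxidation of an alkene by a peracid (the Prilezhaev reaction).

Let us take the left side molecule by molecule. The alkene `N#C[C:7]1=[CH:6]CCCC1` is a cyclohexene, a six-membered carbon ring with one double bond in it. That double bond is C7-C6. C7 bears the cyano group and a ring methylene, and C6 bears one hydrogen and a ring methylene.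

The peracid `[O:4]=[C:5]([O:3][OH:2])C(F)(F)F` is trifluoroperacetic acid. Its carbon C5 carries the trifluoromethyl group, a double bond to O4 and a single bond to O3. O3 is joined to O2, and O2 holds H2.

Now the right side. The epoxide `N#C[C@:7]12CCCC[C@H:6]1[O:2]2` has a three-membered ring of two carbons and one oxygen, fused to a six-membered carbon ring through a shared carbon-carbon bond. O2 is the oxygen of that small ring: it passes from the peracid to the alkene, and C7-C6 drops to a single bond. C7 now holds no hydrogen, and the drawing fixes the configuration at both C7 and C6.

The other product, `[O:3]=[C:5]([OH:4])C(F)(F)F`, is trifluoroacetic acid. H2 passes from O2 to O4, C5-O4 drops to a single bond, and O3-C5 rises to a double bond. O4 is the hydroxyl oxygen of this acid, and O3 is its carbonyl oxygen.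

A reaction energy is the difference between the separate, relaxed molecules of the two sides; the energies are electronic, in the gas phase; the two levels differ in how the energy is computed, not in the structures: the geometries are those of B3LYP-D3(BJ)/def2-SVP.

At B3LYP-D3(BJ)/def2-SVP this step's reaction energy is -47.9 kcal/mol; at B3LYP-D3(BJ)/def2-TZVP it is -44.5 kcal/mol: a shift of +3.4 kcal/mol.

Within the class, over 503 counted steps, the median shift is +2.8 kcal/mol, with eight of ten between +2.3 kcal/mol and +3.4 kcal/mol; among those counted, this step lies at the upper end of that span.

Given a further step of the class, the reaction energy at B3LYP-D3(BJ)/def2-TZVP is estimated as the one at B3LYP-D3(BJ)/def2-SVP plus 2.8 kcal/mol; 0.6 kcal/mol is the margin, that span's farthest reach from its median; such a margin covers the move from one level to the other and says nothing of the error left at the second.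

On this step: -47.9 kcal/mol plus 2.8 kcal/mol gives -45.1 kcal/mol; the value computed at B3LYP-D3(BJ)/def2-TZVP is -44.5 kcal/mol, 0.6 kcal/mol away, inside the margin.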